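What would someone make of `c1cc([C@H:2]2C[CH:8]=[CH:6][CH:5]=[CH:9]2)ccn1>>c1cc([C:2]2=[CH:9][CH:5]=[CH:6][CH2:8]C2)ccn1` with nothing but the drawing at hand? The forecaster thought at once of a hydrogen shift inside the carbon ring. The drawing supports the bare outline. C2 is a saturated ring carbon that carries H2 and the pyridyl group. It is joined to C9, and from C9 a chain of alternating double and single bonds runs through C5 and C6 to C8. In the product `[CH:5]1=[CH:6][CH2:8]C[C:2](c2ccncc2)=[CH:9]1` the hydrogen stands on C8. H2-C2 breaks and H2-C8 forms.

How high should the climb be? The forecaster reasoned that the two ends of the migration are kept apart by the six-membered ring, so that the shift would be a hard one. It expected the pyridyl group on C2 to ease the climb somewhat, since the pi character developing at C2 could spread into that ring. Where would the hydrogen sit? The forecaster pictured it bridging the two carbons roughly midway, and it guessed a slightly closer contact to C2 than to C8. The forecaster judged that a hydrogen transfer of this type would stay close to symmetric, so that the transition state should be central.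

What has to be known before anything else is whether there is one saddle point of the right kind. In the calculation, the path has a single stage, and the saddle point carries a single imaginary frequency of 1486i cm-1. Which atoms move in that mode? Here H2-C2 makes up 53% of the stretching of the two forming and breaking bonds in the imaginary mode, and H2-C8 makes up 47% of the stretching of the two forming and breaking bonds in the imaginary mode.

Next comes the geometry, bond by bond. The departing bond starts as H2-C2 at 1.11 Å at the reactant end of the path. The optimised saddle point has H2-C2 at 1.51 Å at the transition state. On that distance, the forecast of 1.43 Å for H2-C2 was 0.08 Å too short, which counts as a hit. The arriving bond appears as H2-C8 at 1.54 Å, and it ends as H2-C8 at 1.11 Å at the product end of the path. The blind forecast of 1.50 Å for H2-C8 at the transition state was 0.04 Å too short, which counts as a hit.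

Lengths alone do not tell how much bonding is left, and for that a convention is needed: the charges are IAO charges and the bond orders are of Wiberg's kind, in the IAO basis. The saddle point shows H2-C2 with a bond order of 0.44 at the transition state and H2-C8 with a bond order of 0.41. What of the carbon chain between the two ends? It has C2-C9 with a bond order of 1.31, C9-C5 with a bond order of 1.49 and C5-C6 with a bond order of 1.41, and beside them stands C6-C8 with a bond order of 1.42. Does the hydrogen carry charge as it crosses? The analysis assigns a charge of 0.13 e on H2 at the reactant end of the path and a charge of 0.12 e on H2 at the transition state. How far along is the exchange as a whole? By the bond orders, the two forming and breaking bonds have made 48% of their change in bond order on average. As to where the saddle point lies on the path, the blind forecast that the transition state would be central holds: this is a central transition state.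

Only the energies remain, and they need their terms stated: energies are given in electronic energy at B3LYP-D3(BJ)/def2-SVP in the gas phase, unless something else is named, and a barrier is counted from the minimum at the reactant end of the path. From end to end the step has a reaction energy in electronic energy between the minima at the two ends of the path at B3LYP-D3(BJ)/def2-SVP in the gas phase that comes to -5.5 kcal/mol. Does the medium matter to the climb? In the calculation, going from the gas phase to a conductor-like polarizable continuum model of toluene at B3LYP-D3(BJ)/def2-SVP, in electronic energy, moves the barrier, counted from the reactant at its lowest located minimum, by 0.0 kcal/mol, which counts as about the same. Likewise, going from the gas phase to a conductor-like polarizable continuum model of acetonitrile at B3LYP-D3(BJ)/def2-SVP, in electronic energy, moves the barrier, counted from the reactant at its lowest located minimum, by 0.1 kcal/mol, which counts as about the same. How much depends on the functional? One alternative gives a barrier of 41.0 kcal/mol in electronic energy above the minimum at the reactant end of the path at ωB97X-D/def2-SVP//B3LYP-D3(BJ)/def2-SVP in the gas phase. Another yields a barrier of 37.0 kcal/mol in electronic energy above the minimum at the reactant end of the path at PBE0-D3(BJ)/def2-TZVP//B3LYP-D3(BJ)/def2-SVP in the gas phase. The saddle point itself stands at a barrier of 38.6 kcal/mol in electronic energy above the minimum at the reactant end of the path at B3LYP-D3(BJ)/def2-SVP in the gas phase. Set against that figure, the blind forecast of 39.0 kcal/mol for the barrier in electronic energy above the minimum at the reactant end of the path at B3LYP-D3(BJ)/def2-SVP in the gas phase was 0.4 kcal/mol too high, which counts as a hit.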